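`CC/[CH:2]=[CH:1]/[CH:8]=[O:3].CO[C:4](C)=[CH2:6]`

Let us start with what stands on the board. In the first molecule C2 carries an ethyl group and is double-bonded to C1. C1 is joined to C8, the aldehyde carbon, and C8 is double-bonded to O3. In the second molecule C4 carries a methoxy group and a methyl group, and it is double-bonded to the methylene end C6. We write the step out in full: `CC/[CH:2]=[CH:1]/[CH:8]=[O:3].CO[C:4](C)=[CH2:6]>>CC[C@H:2]1[CH:1]=[CH:8][O:3][C@@:4](C)(OC)[CH2:6]1`.

The step drawn here, read from left to right, is a hetero-Diels-Alder reaction of a heterodiene with an alkene.

Reading the two sides, we see that C2-C6 and O3-C4 form and close a ring of six atoms. C1-C8 rises to a double bond, while C2-C1, C8-O3 and C6-C4 each drop to a single bond. We are following the exo approach. Endo and exo go by the alkene's methyl group here, and not by its ether group.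

How high should the climb be? The forecaster reasoned that the aldehyde partner would be electron-poor, with O3 drawing density away from C2. It reasoned that the other partner would be electron-rich, with the methoxy group pushing density onto C6. Such push and pull should keep the barrier moderate. For the reaction energy the forecaster reasoned that two pi bonds would be traded for two sigma bonds, one of them carbon-oxygen. It expected the lost conjugation of the aldehyde partner to cost something. The energy released should be meaningful but smaller than in an all-carbon case.

Now we turn to energies: what follows is electronic energy at ωB97M-V/def2-TZVP on geometries from B3LYP-D3(BJ)/def2-SVP in the gas phase, with each barrier counted from the separated molecules, wherever nothing else is named. For the climb to the saddle point, the calculation finds a barrier of 20.2 kcal/mol in electronic energy above the separated molecules at ωB97M-V/def2-TZVP//B3LYP-D3(BJ)/def2-SVP in the gas phase. The blind forecast of 23.0 kcal/mol for the barrier in electronic energy above the separated molecules at ωB97M-V/def2-TZVP//B3LYP-D3(BJ)/def2-SVP in the gas phase came out 2.8 kcal/mol too high.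

Let us walk through the kinds of energy, one rung at a time. The next rung carries a barrier of 21.9 kcal/mol in electronic energy with zero-point energy above the separated molecules at ωB97M-V/def2-TZVP//B3LYP-D3(BJ)/def2-SVP in the gas phase. Then we reach a barrier of 21.3 kcal/mol in enthalpy above the separated molecules at ωB97M-V/def2-TZVP//B3LYP-D3(BJ)/def2-SVP in the gas phase. The free energy of activation is the gap in Gibbs free energy between the saddle point and the starting state, the quantity that enters the rate of the step at a given temperature. On this rung we read a barrier of 35.1 kcal/mol in free energy (harmonic, 1 atm) above the separated molecules at ωB97M-V/def2-TZVP//B3LYP-D3(BJ)/def2-SVP in the gas phase. Treating the low modes separately, we arrive at a barrier of 35.6 kcal/mol in free energy (low modes after Grimme, 1 atm) above the separated molecules at ωB97M-V/def2-TZVP//B3LYP-D3(BJ)/def2-SVP in the gas phase. Now we change the standard state. The harmonic treatment gives a barrier of 33.2 kcal/mol in free energy (harmonic, 1 M) above the separated molecules at ωB97M-V/def2-TZVP//B3LYP-D3(BJ)/def2-SVP in the gas phase. The low-mode treatment gives a barrier of 33.7 kcal/mol in free energy (low modes after Grimme, 1 M) above the separated molecules at ωB97M-V/def2-TZVP//B3LYP-D3(BJ)/def2-SVP in the gas phase.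

So far every count has started at the separated molecules. What happens if we start at the complex that the two partners form? In the bare electronic energy, we now have a barrier of 19.4 kcal/mol in electronic energy above the complex of the two partners at ωB97M-V/def2-TZVP//B3LYP-D3(BJ)/def2-SVP in the gas phase. With the last kind of free energy, we get a barrier of 22.4 kcal/mol in free energy (low modes after Grimme, 1 M) above the complex of the two partners at ωB97M-V/def2-TZVP//B3LYP-D3(BJ)/def2-SVP in the gas phase.

Next we look at the gap between the two zeros. Counted from the complex of the two partners the barrier in electronic energy at B3LYP-D3(BJ)/def2-SVP in the gas phase is 2.1 kcal/mol higher than counted from the separated molecules. Keep basis-set superposition in mind: with a double-zeta basis, partners that sit close use each other's basis functions, so the complex and the saddle point both come out a few kcal/mol too low relative to the separated molecules.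

Where does the step lead? The step has a reaction energy of -29.5 kcal/mol in electronic energy between the separate, relaxed molecules of the two sides at ωB97M-V/def2-TZVP//B3LYP-D3(BJ)/def2-SVP in the gas phase. The blind forecast of -25.0 kcal/mol for the reaction energy in electronic energy between the separate, relaxed molecules of the two sides at ωB97M-V/def2-TZVP//B3LYP-D3(BJ)/def2-SVP in the gas phase came out 4.5 kcal/mol too high. The path shows a reaction energy of -29.7 kcal/mol in electronic energy between the minima at the two ends of the path at ωB97M-V/def2-TZVP//B3LYP-D3(BJ)/def2-SVP in the gas phase. The geometry method gives a reaction energy of -25.8 kcal/mol in electronic energy between the minima at the two ends of the path at B3LYP-D3(BJ)/def2-SVP in the gas phase.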